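`O=[C:7]=[CH:9]F.CC(C)(C)OC[CH:1]=[O:8]>>CC(C)(C)OC[C@H:1]1[C@@H:9](F)[C:7](=O)[O:8]1`

`CS[CH:9]=[C:7]=O.CC(C)(C)OC[CH:1]=[O:8]>>CS[C@H:9]1[C:7](=O)[O:8][C@H:1]1COC(C)(C)C`

Taken from left to right as drawn, each of the two reactions is a [2+2] cycloaddition of a ketene with a carbonyl compound to a beta-lactone.

The aldehyde is the same in both reactions: C1 carries O8 as its carbonyl oxygen and is joined to a methylene carbon, which bears a tert-butoxy group. Its partner on the left-hand side is a ketene, with C9 double-bonded to C7 and C7 double-bonded to its own oxygen. The fluoro member starts from fluoroketene, the methylthio member from methylthioketene.

Each right-hand side is one molecule with a four-membered ring. That ring runs from C1 to C9, on to C7, on to O8 and back to C1, with a carbonyl oxygen on C7 outside the ring. The new bonds are C9-C1 and C7-O8. C9-C7 drops to a single bond, and C1-O8 drops to a single bond.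

The one changed group stands on C9. In the fluoro member it is a fluorine atom; in the methylthio member it is a sulfur atom carrying a methyl group, joined to C9 through the sulfur. On the left-hand side that group sits on the ketene carbon C9, and on the right-hand side on the ring carbon C9, between C1 and C7. On both sides it stands directly on an atom whose bonds change.

The four numbers rest on the structures optimised at B3LYP-D3(BJ)/def2-SVP; for both members the reaction energy is taken between the separate, relaxed molecules of the two sides, right-hand side less left-hand side; only the level changes; the reaction energies stay electronic and in the gas phase; reaction energies are ranked with their signs, the more negative being the lower, and not ranked at 1.0 kcal/mol or less apart.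

At B3LYP/def2-SVP the reaction energy of the fluoro member is -42.8 kcal/mol and that of the methylthio member -27.3 kcal/mol; the two differ by 15.5 kcal/mol, with the fluoro member the lower.

The fluoro member's reaction energy at B3LYP-D3(BJ)/def2-SVP amounts to -46.6 kcal/mol, the methylthio member's to -34.5 kcal/mol; the difference comes to 12.1 kcal/mol, and the lower value belongs to the fluoro member.

Subtracting the fluoro member's reaction energy from the methylthio member's gives the energy of a formal exchange: the methylthio member's reaction forwards, the fluoro member's backwards.

The fluoro member's reaction energy shifts by -3.8 kcal/mol between B3LYP/def2-SVP and B3LYP-D3(BJ)/def2-SVP; the methylthio member's shifts by -7.2 kcal/mol: the difference goes from +15.5 kcal/mol to +12.1 kcal/mol, a change of 3.4 kcal/mol.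

The count for this class covers 461 pairs built from 357 reactions: 0.9 kcal/mol is the median size of a difference's change, 5.4 kcal/mol that of a reaction energy's shift; in eight pairs out of ten the change is 1.5 kcal/mol or less; 396 pairs can be ranked at B3LYP/def2-SVP, and at B3LYP-D3(BJ)/def2-SVP the ranking is unchanged in 379, reversed in none and lost, as too close, in 17; this pair is one of the pairs counted for the class.

Looking ahead to the next pair of this class, the difference at B3LYP/def2-SVP is kept as the estimate at B3LYP-D3(BJ)/def2-SVP, with 1.5 kcal/mol either way covering eight cases out of ten; the ranking is kept in 379 of 396 ranked pairs; a difference changes by 0.9 kcal/mol in the median, a reaction energy on its own shifts by 5.4 kcal/mol: at least twice as much; the accuracy of either level is not what these counts test.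

The rule, applied to this pair, misses by 3.4 kcal/mol, outside the 1.5 kcal/mol allowed; the fluoro member stays the lower member, at B3LYP/def2-SVP and at B3LYP-D3(BJ)/def2-SVP.

How often such an estimate holds was counted on some computed cases of the class; for further cases it may hold less often.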